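What could the forecaster see, and what not? It had the two drawn structures, the list of bonds that change, the shape of the saddle point and the method. It had no energy, no length and no bond order from the calculation.

What do the structures say on their own? The reactant is `C1CC([C@H:6]([CH2:4][CH:5]=[CH2:1])[CH:2]=[CH2:3])C1` and the product is `C1CC(/[CH:6]=[CH:2]/[CH2:3][CH2:1][CH:5]=[CH2:4])C1`. C6 carries a four-membered carbon ring, a vinyl group made of C2 and C3, and an allyl group that starts at C4 and runs over C5 to C1. In the product C6 is no longer joined to C4. The bond C4-C6 breaks, and the bond C1-C3 forms between the two methylene ends. The double bond drawn between C1 and C5 moves to C5 and C4, and the one drawn between C2 and C3 moves to C6 and C2. The four-membered ring appears unchanged on both sides. The reacting atoms form a ring of six atoms at the transition state, and its shape is a boat.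

How did the forecaster reach a barrier? The forecaster reasoned that the boat brings the two three-carbon halves face to face and that this should cost energy against a chair. It expected the ring substituent on C6 to steady the radical-like character of the halves, and it expected that to take something off the barrier again.

How did it reach the two lengths? The forecaster thought that both partial bonds should be stretched in a boat. It reasoned that the substituted end would prefer to be further apart, so that C4-C6 should be the longer of the two partial bonds.

Where did it place the transition state? The forecaster judged that the changes in bond order would stand midway between the two sides, and it expected a central saddle point.

What kind of stationary point does the calculation locate? The optimised structure has a single imaginary frequency of 479i cm-1. Within that mode, C1-C3 makes up 55% of the stretching of the two forming and breaking bonds in the imaginary mode, and C4-C6 makes up 45% of the stretching of the two forming and breaking bonds in the imaginary mode.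

How long is the new bond at that point? The computed geometry shows C1-C3 measuring 2.26 Å at the transition state. The forecast of 2.03 Å for C1-C3 was 0.23 Å too short. For reference, the finished bond appears as C1-C3 measuring 1.55 Å at the product end of the path.

How long is the bond that is being given up? It starts as C4-C6 measuring 1.55 Å at the reactant end of the path. The saddle point then has C4-C6 measuring 2.25 Å at the transition state. On this second distance, the forecast of 2.16 Å for C4-C6 was 0.09 Å too short, which counts as a hit.

How are the two set against each other? C1-C3 at the transition state, 2.26 Å, and C4-C6, 2.25 Å, are about the same.

How far have the bonds come? A convention is needed here: bond orders are Wiberg bond orders in the IAO basis and charges are IAO charges, at B3LYP-D3(BJ)/def2-SVP. The two partial bonds carry a C1-C3 bond order of 0.37 at the transition state and a C4-C6 bond order of 0.38. Around the rest of the six-membered ring of reacting atoms the calculation finds a C5-C4 bond order of 1.47 and a C6-C2 bond order of 1.43. The remaining two bonds of that ring show a C1-C5 bond order of 1.49 and a C2-C3 bond order of 1.50. As shares of the whole change, C1-C3 stands at 37% of its change in bond order, and C4-C6 stands at 61% of its change in bond order. On average the two forming and breaking bonds stand at 49% of their change in bond order. As to the place of the saddle point between the two sides, the blind forecast that the transition state would be central holds: this is a central transition state.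

What does the path look like as a whole? Along the path the bonds change in one stage.

What does the step yield in energy? For every energy that comes now, the level is ωB97M-V/def2-TZVP//B3LYP-D3(BJ)/def2-SVP in the gas phase and the energies are given in electronic energy, unless something else is named; a barrier is counted from the reactant at its lowest located minimum. The two sides are separated by a reaction energy of -0.5 kcal/mol in electronic energy between the separate, relaxed molecules of the two sides at ωB97M-V/def2-TZVP//B3LYP-D3(BJ)/def2-SVP in the gas phase.

How high is the climb? The boat saddle point stands at a barrier in electronic energy above the reactant at its lowest located minimum at ωB97M-V/def2-TZVP//B3LYP-D3(BJ)/def2-SVP in the gas phase that comes to 46.8 kcal/mol. The blind forecast of 40.0 kcal/mol for the barrier in electronic energy above the reactant at its lowest located minimum at ωB97M-V/def2-TZVP//B3LYP-D3(BJ)/def2-SVP in the gas phase was 6.8 kcal/mol too low.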